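How high is the barrier for this step, `CC(C)[S@@:9]([CH2:2][CH:3]=[CH2:4])=[N:6]C(=O)c1ccoc1>>CC(C)[S:9][N:6](C(=O)c1ccoc1)[CH2:4][CH:3]=[CH2:2]`, and how far does that number differ from one level of theory to the next?

Let us start with the bonds that have to be made and broken: C4-N6 forms and C2-S9 breaks. Now read the labels on the left. S9 carries the isopropyl group, N6 and the chain C2, C3, C4, and N6 carries the acyl group with the furan ring. On the right, S9 has kept the isopropyl group and N6, and N6 now holds the other end of the chain, C4. Along the chain, C4-C3 drops to a single bond and C3-C2 rises to a double bond. The chain was attached to sulfur through C2 and ends up on nitrogen through C4, so it has swapped ends. The sulfur-nitrogen bond stays in place, drawn double on the left and single on the right. The step drawn here, read from left to right, is a [2,3] rearrangement of an allyl sulfilimine to an N-allyl sulfenamide.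

Now for the energies. The saddle point and the minima on both sides were optimised at B3LYP-D3(BJ)/def2-SVP, and every other level in this answer is a single point on those geometries. The level is B3LYP-D3(BJ)/def2-SVP in the gas phase, the energies are given in electronic energy and a barrier is counted from the reactant at its lowest located minimum, unless something else is named.

How high is the saddle point at the level of the geometries? The climb to it is a 13.6 kcal/mol barrier in electronic energy above the reactant at its lowest located minimum at B3LYP-D3(BJ)/def2-SVP in the gas phase. For the whole step, from left to right, the calculation finds a reaction energy of -23.8 kcal/mol in electronic energy between the reactant and the product, each at its lowest located minimum at B3LYP-D3(BJ)/def2-SVP in the gas phase.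

And what do other levels give on the very same structures? Next in line, the climb is a 19.1 kcal/mol barrier in electronic energy above the reactant at its lowest located minimum at M06-2X/6-31G(d)//B3LYP-D3(BJ)/def2-SVP in the gas phase. From left to right, the step comes out with a reaction energy of -24.3 kcal/mol in electronic energy between the reactant and the product, each at its lowest located minimum at M06-2X/6-31G(d)//B3LYP-D3(BJ)/def2-SVP in the gas phase. What separates this barrier from the one we began with? From B3LYP-D3(BJ)/def2-SVP to M06-2X/6-31G(d)//B3LYP-D3(BJ)/def2-SVP the barrier, counted from the reactant at its lowest located minimum, rises by 5.5 kcal/mol; both barriers are in electronic energy in the gas phase.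

The last level carries another basis set, and the same structures now give a 19.5 kcal/mol barrier in electronic energy above the reactant at its lowest located minimum at M06-2X/6-311+G(d,p)//B3LYP-D3(BJ)/def2-SVP in the gas phase. For the whole step there is a reaction energy of -22.5 kcal/mol in electronic energy between the reactant and the product, each at its lowest located minimum at M06-2X/6-311+G(d,p)//B3LYP-D3(BJ)/def2-SVP in the gas phase. And how far does this barrier stand from the one at the level of the geometries? From B3LYP-D3(BJ)/def2-SVP to M06-2X/6-311+G(d,p)//B3LYP-D3(BJ)/def2-SVP the barrier, counted from the reactant at its lowest located minimum, rises by 5.9 kcal/mol; both barriers are in electronic energy in the gas phase.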